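Let us begin with what the forecaster could see: the structures, the bonds that change, the level, the medium and the question. It could see no number of the calculation. We put the step on the board: `C/[CH:1]=[CH:2]/[CH:6]=[CH2:7].CC(C)OC[CH:8]=[O:9]>>CC(C)OC[C@H:8]1[CH2:7][CH:6]=[CH:2][C@H:1](C)[O:9]1`. The step drawn here, read from left to right, is a hetero-Diels-Alder reaction of a diene with a heterodienophile. Partner A is `[CH2:7]=[CH:6]/[CH:2]=[CH:1]/C`, which bears C1, C2, C6 and C7, and partner B is `CC(C)OC[CH:8]=[O:9]`, which bears C8 and O9.

Reading the drawing, two bonds form, C7-C8 and C1-O9, and a ring of six atoms closes. C8-O9 drops to a single bond, C7-C6 and C2-C1 each drop to a single bond, and C6-C2 rises to a double bond. The methyl group stays on C1, and the isopropoxymethyl group stays on C8.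

The forecaster reasoned that the polarized carbonyl would make C7-C8 develop much further than C1-O9 at the transition state. It expected C8 to attack the unsubstituted end at C7. O9 would stay at a distance from C1, where the methyl group would offer some resistance. So the forecaster pictured a C7-C8 much shorter than C1-O9. The forecaster reasoned that an aldehyde with no catalyst would be a poor partner for this diene, and it expected the barrier to pay for that. The forecaster concluded that one advanced bond and one lagging bond would put the transition state in a central position.

Now we turn to the calculation. It locates a saddle point with a single imaginary frequency of 537i cm-1, and the path runs in one stage. Take the carbon-carbon contact: the optimised structure has a C7-C8 distance of 2.00 Å at the transition state. The forecast of 2.05 Å for C7-C8 is 0.05 Å longer than the calculated value and counts as a hit. On the carbon-oxygen side we read a C1-O9 distance of 2.11 Å. The forecast of 2.60 Å for C1-O9 is 0.49 Å longer than the calculated value. At the product end of the path the ring carries a C7-C8 distance of 1.53 Å at the product end of the path and a C1-O9 distance of 1.42 Å. What does the motion at the saddle point look like? Of the stretching of the two forming bonds in the imaginary mode, C7-C8 makes up 77%.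

We need a measure for the bonds now: bond orders are Wiberg bond orders in the IAO basis and charges are IAO charges, at B3LYP-D3(BJ)/def2-SVP. The two new contacts show a C7-C8 bond order of 0.49 at the transition state and a C1-O9 bond order of 0.30. Along the diene chain we find a C6-C2 bond order of 1.42, a C7-C6 bond order of 1.40 and a C2-C1 bond order of 1.46. The carbonyl keeps a C8-O9 bond order of 1.43. Let us write the progress beside these values: C7-C8 has covered 50% of the way to its product bond order, and C1-O9 has covered 32% of the way to its product bond order. The two forming bonds have made 41% of their change in bond order on average, and the structure has a synchronicity of 0.78 at the transition state. The blind forecast that the transition state would be central holds: the transition state is central.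

Two further questions concern the partners. Between them, partner A has given up 0.24 e of charge at the transition state, and partner B has taken up 0.24 e of charge at the transition state. On the orbital side, the gap from the HOMO of partner A to the LUMO of partner B at B3LYP-D3(BJ)/def2-SVP, 5.3 eV, is smaller than the gap from the HOMO of partner B to the LUMO of partner A at B3LYP-D3(BJ)/def2-SVP, 6.0 eV.

Now we come to the energy, and we fix the convention on the board: energies are given in electronic energy with zero-point energy at ωB97M-V/def2-TZVP//B3LYP-D3(BJ)/def2-SVP in the gas phase and a barrier is counted from the separated molecules, unless something else is named. The path computed for this step runs through the exo saddle point. We begin with what each partner pays for its new shape: the electronic distortion energy of partner B at B3LYP-D3(BJ)/def2-SVP in the gas phase, 16.3 kcal/mol, is smaller than that of partner A, 24.4 kcal/mol. Against that cost stands an electronic interaction energy of -25.7 kcal/mol between the two distorted partners at the transition state at B3LYP-D3(BJ)/def2-SVP in the gas phase. Over the whole step the calculation gives a reaction energy of -23.3 kcal/mol at ωB97M-V/def2-TZVP//B3LYP-D3(BJ)/def2-SVP in the gas phase, in electronic energy with zero-point energy, between the separate, relaxed molecules of the two sides. The climb comes in two figures. One is a 15.1 kcal/mol barrier at B3LYP-D3(BJ)/def2-SVP in the gas phase, in electronic energy, above the separated molecules. The other, the one we compare, is a 23.1 kcal/mol barrier at ωB97M-V/def2-TZVP//B3LYP-D3(BJ)/def2-SVP in the gas phase, in electronic energy with zero-point energy, above the separated molecules. The blind forecast of 28.0 kcal/mol for the barrier in electronic energy with zero-point energy above the separated molecules at ωB97M-V/def2-TZVP//B3LYP-D3(BJ)/def2-SVP in the gas phase lies 4.9 kcal/mol over the calculated value.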